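Start with what sits on the reacting atoms. In `N#C[C:9]#[N+:5][O-:2]` the carbon C9 carries a cyano group and is tied through N5 to the oxide oxygen O2. In `O=C/[CH:7]=[CH:3]/Cl` the alkene carbon C7 carries the aldehyde group and C3 carries chlorine. The product `N#C[C:9]1=[N:5][O:2][C@H:3](Cl)[C@H:7]1C=O` is a ring of five atoms as drawn. Two new bonds are needed: C9-C7 forms and O2-C3 forms. The bond C9-N5 drops to a double bond and C7-C3 drops to a single bond.

How high is the climb? The forecaster reasoned that the cyano group makes the dipole electron-hungry, while it thought that aldehyde and chlorine pull electrons out of the alkene. Two such partners should pair less well than a push-pull couple. The forecaster argued that the substituents are small and leave room at the saddle point. It reasoned that the cyano group conjugates with the emerging carbon-nitrogen double bond. A barrier ordinary for this kind of ring closure was expected, pushed up somewhat by the poor pairing. For the reaction energy the forecaster reasoned that trading two pi bonds for two sigma bonds should release a great deal, and it thought that the lost enal conjugation would trim this.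

Now the numbers, with one convention: the level is ωB97M-V/def2-TZVP//B3LYP-D3(BJ)/def2-SVP in the gas phase and the energies are given in electronic energy, unless something else is named; a barrier is counted from the separated molecules. The calculation finds a 15.0 kcal/mol barrier in electronic energy above the separated molecules at ωB97M-V/def2-TZVP//B3LYP-D3(BJ)/def2-SVP in the gas phase. On the height of the climb, the blind forecast of 13.5 kcal/mol for the barrier in electronic energy above the separated molecules at ωB97M-V/def2-TZVP//B3LYP-D3(BJ)/def2-SVP in the gas phase was 1.5 kcal/mol too low, which counts as a hit. The blind forecast of -46.0 kcal/mol for the reaction energy in electronic energy between the separate, relaxed molecules of the two sides at ωB97M-V/def2-TZVP//B3LYP-D3(BJ)/def2-SVP in the gas phase was 1.6 kcal/mol too high, which counts as a hit.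

That figure is only one way to quote this saddle point. Adding vibrations comes next: going from electronic energy to electronic energy with zero-point energy at B3LYP-D3(BJ)/def2-SVP in the gas phase moves the barrier, counted from the separated molecules, by 0.2 kcal/mol, which counts as about the same. For the heat content, going from electronic energy to enthalpy at B3LYP-D3(BJ)/def2-SVP in the gas phase moves the barrier, counted from the separated molecules, by 0.3 kcal/mol, which counts as about the same. Free energy is another matter: going from electronic energy to free energy (harmonic, 1 atm) at B3LYP-D3(BJ)/def2-SVP in the gas phase raises the barrier, counted from the separated molecules, by 11.0 kcal/mol. Soft vibrations can be handled after Grimme: the entropy of each vibration is set between that of a harmonic oscillator and that of a free rotor, closer to the rotor the softer the vibration, while zero-point energy and enthalpy stay harmonic. With that treatment and the other standard state, the saddle point shows a 24.7 kcal/mol barrier in free energy (low modes after Grimme, 1 M) above the separated molecules at ωB97M-V/def2-TZVP//B3LYP-D3(BJ)/def2-SVP in the gas phase.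

The other choice is where the count begins. The two partners form a complex, and from there the computed climb is an 18.6 kcal/mol barrier in electronic energy above the complex of the two partners at ωB97M-V/def2-TZVP//B3LYP-D3(BJ)/def2-SVP in the gas phase.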